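What the forecaster could see was structures and no more: the two reacting molecules, the product, the bonds that change, the level and the medium, with no number of the calculation in sight. The reaction as drawn is `CC[C:1]#[N+:2][N-:5]c1ccccc1.CO[C:7]#[CH:3]>>CC[c:1]1[n:2][n:5](-c2ccccc2)[cH:3][c:7]1OC`. The step drawn here, read from left to right, is a 1,3-dipolar cycloaddition of a nitrile imine to an alkyne. Partner A is `CC[C:1]#[N+:2][N-:5]c1ccccc1`, which bears C1, N2 and N5, and partner B is `[CH:3]#[C:7]OC`, which bears C3 and C7.

In partner A, C1 carries the ethyl group and is triply bonded to N2, which bears a formal positive charge. N2 is joined to N5, which bears a formal negative charge and the phenyl group. In partner B, C7 carries the methoxy group through its oxygen and is triply bonded to C3, the terminal carbon with its one hydrogen. Two bonds form, C1-C7 and N5-C3. The product, `CC[c:1]1[n:2][n:5](-c2ccccc2)[cH:3][c:7]1OC`, holds a five-membered ring with two neighbouring nitrogens. In that ring N5 keeps the phenyl group, C1 keeps the ethyl group, C7 keeps the methoxy group and C3 keeps its hydrogen.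

The forecaster reasoned that C1 was the electrophilic end of partner A and that the anionic N5 was its nucleophilic end. The phenyl group should temper the nucleophilicity of N5. The forecaster reasoned that the methoxy group polarised partner B strongly, with excess electron density on C3 and an electron-poor C7. The forecaster reasoned that C1 would meet the electron-poor C7 and that N5 would meet the electron-rich C3. To the forecaster this pairing was a mismatch at both ends. The forecaster expected this path to pay a penalty against an ideally matched addition, and that penalty should appear in the barrier. The forecaster reasoned that the mismatch would blunt the difference between the two forming bonds. The forecaster expected C1-C7 to be the shorter of the two distances because it thought C1 the more reactive terminus. The forecaster reasoned that closing the ring would release a great deal of energy. The transition state should therefore look like the separated partners, and it should be early, with both forming distances still long.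

The calculation then follows the path from the complex of the two partners to the ring. The path has a single stage. At its top stands a saddle point with a single imaginary frequency of 330i cm-1. Unless something else is named, an energy here is an electronic energy at M06-2X/def2-TZVP on geometries from B3LYP-D3(BJ)/def2-SVP in the gas phase and a barrier is counted from the complex of the two partners.

Next come the frontier orbitals. Partner A has the HOMO of partner A at -5.4 eV at B3LYP-D3(BJ)/def2-SVP and the LUMO of partner A at -1.0 eV at B3LYP-D3(BJ)/def2-SVP. Partner B has the HOMO of partner B at -6.6 eV at B3LYP-D3(BJ)/def2-SVP and the LUMO of partner B at 1.3 eV at B3LYP-D3(BJ)/def2-SVP. Across the two partners, the gap from the HOMO of partner B to the LUMO of partner A at B3LYP-D3(BJ)/def2-SVP, 5.6 eV, is smaller than the gap from the HOMO of partner A to the LUMO of partner B at B3LYP-D3(BJ)/def2-SVP, 6.7 eV.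

How high is the climb from the complex? One set of structures, the saddle point and the minima on both sides as optimised at B3LYP-D3(BJ)/def2-SVP, gives a barrier in electronic energy above the complex of the two partners in the gas phase of 9.1 kcal/mol at B3LYP-D3(BJ)/def2-SVP, 10.7 kcal/mol at B3LYP/6-31G(d), 11.6 kcal/mol at M06-2X/6-311+G(d,p), 11.4 kcal/mol at ωB97M-V/def2-TZVP and 12.9 kcal/mol at M06-2X/def2-TZVP. The blind forecast of 15.0 kcal/mol for the barrier in electronic energy above the complex of the two partners at M06-2X/def2-TZVP//B3LYP-D3(BJ)/def2-SVP in the gas phase turned out 2.1 kcal/mol too high. Over the full step the calculation has a reaction energy that comes to -103.9 kcal/mol in electronic energy between the minima at the two ends of the path at M06-2X/def2-TZVP//B3LYP-D3(BJ)/def2-SVP in the gas phase.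

Distances come next, starting from the finished ring, which has a C1-C7 distance of 1.43 Å at the product end of the path and an N5-C3 distance of 1.38 Å. The optimised saddle point has a C1-C7 distance of 2.26 Å at the transition state. The forecast of 2.22 Å for C1-C7 turned out 0.04 Å too short, which counts as a hit. The other forming bond shows an N5-C3 distance of 2.60 Å. The forecast of 2.45 Å for N5-C3 turned out 0.15 Å too short, which counts as a hit.

What remains is the electronic side of the same structure. Bond orders are Wiberg bond orders in the IAO basis and charges are IAO charges, at B3LYP-D3(BJ)/def2-SVP. Between the partners, partner A has given up 0.06 e of charge at the transition state, and partner B has taken up 0.06 e of charge at the transition state. The forming bonds show a bond order of 0.22 for C1-C7 at the transition state and a bond order of 0.15 for N5-C3. The multiple bonds inside the partners show a bond order of 2.12 for C1-N2 and a bond order of 2.55 for C7-C3. On the scale from one end of the path to the other, C1-C7 has made 18% of its change in bond order, and N5-C3 has made 12% of its change in bond order. The two forming bonds have made 15% of their change in bond order on average. The blind forecast that the transition state would be early holds: the saddle point is early.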